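A: Look at `c1n2[c:9]([n:4][cH:2]1)[CH2:5]C2`. An aromatic five-membered ring with two nitrogens shares C9 and the bridgehead nitrogen with a four-membered ring. C9 carries N4 on one side and the methylene carbon C5 on the other. C5 holds H5, and N4 is bonded onward to C2, a ring carbon with one hydrogen.

B: And the product?

A: `C1=[CH:2][N-:4][C@@H:9]2N1C[CH+:5]2`. H5 has moved to the neighbouring carbon: C5-H5 breaks, C9-H5 forms. As drawn, C5 is left with a formal positive charge, N4 takes a formal negative one, and C9 becomes a carbon with four single bonds.

B: So one hydrogen changes place between adjacent carbons, and a neutral molecule turns into one with separated formal charges. How high is the saddle point for that? And does the answer depend on the level at which the energy is evaluated?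

A: The conventions come in here: barriers are counted from the minimum at the reactant end of the path; unless something else is named they are given in electronic energy, in the gas phase, at B3LYP-D3(BJ)/def2-SVP. The saddle point and the minima on both sides were optimised at that level, and every other level is a single point on those geometries.

B: Then give me the barriers, one level after another.

A: For this hydrogen shift, on the geometries optimised at B3LYP-D3(BJ)/def2-SVP, the saddle point's and those of the minima on both sides, the barrier in electronic energy above the minimum at the reactant end of the path in the gas phase comes to 81.4 kcal/mol at B3LYP-D3(BJ)/def2-SVP, 82.0 kcal/mol at B3LYP/def2-SVP and 85.2 kcal/mol at ωB97M-V/def2-TZVP.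

B: What about the reaction energies?

A: At the geometry's own level the calculation gives a reaction energy of 72.2 kcal/mol in electronic energy between the minima at the two ends of the path at B3LYP-D3(BJ)/def2-SVP in the gas phase. The next level in the series yields a reaction energy of 73.3 kcal/mol in electronic energy between the minima at the two ends of the path at B3LYP/def2-SVP//B3LYP-D3(BJ)/def2-SVP in the gas phase. The third comes out with a reaction energy of 76.7 kcal/mol in electronic energy between the minima at the two ends of the path at ωB97M-V/def2-TZVP//B3LYP-D3(BJ)/def2-SVP in the gas phase.

B: Now the shifts of the barrier against the geometry's own level, in the same order.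

A: For the second level, in electronic energy in the gas phase, the change from B3LYP-D3(BJ)/def2-SVP to B3LYP/def2-SVP//B3LYP-D3(BJ)/def2-SVP moves the barrier, counted from the minimum at the reactant end of the path, by 0.6 kcal/mol, which counts as about the same.

B: And for the third?

A: There, in electronic energy in the gas phase, the change from B3LYP-D3(BJ)/def2-SVP to ωB97M-V/def2-TZVP//B3LYP-D3(BJ)/def2-SVP raises the barrier, counted from the minimum at the reactant end of the path, by 3.8 kcal/mol.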